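The step is drawn here: `[Pd:1]([Br:6])([C@H:3]([CH2:5]c1c(OC[C@H](COc2c(cc(cc2Cl)Cl)Cl)O)c(Cl)cc(Cl)c1)C(=O)OC)<-[C:4]1N(C(C)C)C=CN1C(C)C>>[PdH:1]<-1(<-[C:4]2N(C(C)C)C=CN2C(C)C)(<-[CH:3](=[CH:5]1c1cc(cc(Cl)c1OC[C@H](COc1c(cc(Cl)cc1Cl)Cl)O)Cl)C(OC)=O)[Br:6]`. Read from the far end, a chlorinated phenyl ring carries an ether oxygen, which leads into a chain bearing a hydroxyl group on its stereogenic carbon; a second ether oxygen then opens onto another chlorinated phenyl ring. That ring holds C5, the carbon bearing H5, and C5 is bonded to C3, which carries a methyl ester and sits directly on Pd1. What happens here is a beta-hydride elimination at palladium. In the starting complex Pd1 carries a diisopropyl imidazolylidene carbene and bromide. The neural network potential OrbMol v2 gave the energies and structures. As drawn, Pd1-H5 forms, and C5-H5 breaks; C5 joins Pd1 as part of the bound alkene.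

What does the drawing leave out around H5 before it moves? It is not drawn, but at the start H5 and C5 are already held by Pd1, an agostic contact. Which ligands face each other on Pd1 across the step? On Pd1, C3 lies opposite C4 at the start and the former H5 opposite Br6 at the end, and no rearranged form was calculated. And how do the substituents lie on the alkene that forms? At the end the two groups on the bound alkene stand on opposite sides of the double bond.

The moving hydrogen tells the shape first. At the start C5-H5 is 1.23 Å, at the saddle point 1.66 Å, and at the saddle point Pd1-H5 is 1.56 Å, at the end 1.52 Å. At the transition state the angle C4-Pd1-H5 is 88°, at the end 80°. The carbon pair comes next. At the start Pd1-C5 is 2.26 Å, at the transition state 2.21 Å, and Pd1-C3 runs from 2.05 Å at the start to 2.13 Å at the saddle point and to 2.22 Å at the end. C3-C5 passes from 1.48 Å at the start to 1.41 Å at the transition state and to 1.37 Å at the end. The other ligands on the metal complete the picture. Pd1-C4 is 2.04 Å at the transition state, against 2.06 Å at the start and 2.00 Å at the end, and Pd1-Br6 is 2.44 Å at the start, 2.50 Å in the transition structure and 2.55 Å at the end.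

The energies come last, all from one treatment. OrbMol v2 was fitted to ωB97M-V/def2-TZVPD; a small network trained at this level on similar steps corrected its electronic energies. Zero-point energy is not part of the electronic energies, while a hydrogen moves in this step. The measure is gas-phase electronic energy, from the starting form. The step crosses a barrier of 1.8 kcal/mol. The barrier is that of a single initial conformer. The end lies 2.1 kcal/mol below the start. One barrier of the step, forward or back, is near the error of the method.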